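Begin with what the forecaster could see, and what it could not. It had the structures, the bonds that change, the level and the medium, and it had no number from the calculation. You start from the same place, so look at the reaction: `Cl[C:2]#[N+:3][N-:4]c1ccccc1.Clc1ccc([C:1]#[CH:6])cc1>>Clc1ccc(-[c:1]2[n:4](-c3ccccc3)[n:3][c:2](Cl)[cH:6]2)cc1`.

As drawn, from left to right, this step is a 1,3-dipolar cycloaddition of a nitrile imine to an alkyne.

Partner A is `Cl[C:2]#[N+:3][N-:4]c1ccccc1`, which bears C2, N3 and N4, and partner B is `[CH:6]#[C:1]c1ccc(Cl)cc1`, which bears C1 and C6.

Now read the drawing with me. In partner A, C2 bears the chlorine, N4 bears the phenyl group, and N3 stands between them. In partner B, C6 is the terminal carbon of the triple bond, and C1 is the internal carbon, which bears the chlorinated aryl ring. Two bonds form, C2-C6 and N4-C1, and the product is a five-membered ring.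

What would you forecast from that alone? The forecaster reasoned that trading two pi bonds for two sigma bonds should give a strong driving force. It expected the saddle point to be early for that reason. Next come the two new bonds. The forecaster thought the exposed terminal C6 should be the carbon that bonds to C2. It reasoned that C1 could stabilize developing charge through its aryl ring and should pair with N4. The carbon-carbon bond was expected to be clearly the shorter of the two at the saddle point. The forecaster also expected the phenyl on N4 and the aryl on C1 to resist a tighter approach. And the barrier? The forecaster judged that the electronic cost should be modest. It expected a large entropic penalty for bringing two molecules together. It also assumed that conjugation with the phenyl ring and the chlorine would stabilize the starting nitrile imine.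

Now leave the forecast behind and turn to the calculation. You need one convention for the energies: barriers are counted from the separated molecules; unless something else is named they are given in free energy (harmonic, 1 M), in the gas phase, at M06-2X/def2-TZVP//B3LYP-D3(BJ)/def2-SVP. Take the whole step, whose balance is a -93.7 kcal/mol reaction energy in free energy (harmonic, 1 M) between the separate, relaxed molecules of the two sides at M06-2X/def2-TZVP//B3LYP-D3(BJ)/def2-SVP in the gas phase. What lies on the way there? The path runs in one stage. How high is the climb? The calculation gives a barrier of 14.7 kcal/mol in free energy (harmonic, 1 M) above the separated molecules at M06-2X/def2-TZVP//B3LYP-D3(BJ)/def2-SVP in the gas phase. The blind forecast of 22.0 kcal/mol for the barrier in free energy (harmonic, 1 M) above the separated molecules at M06-2X/def2-TZVP//B3LYP-D3(BJ)/def2-SVP in the gas phase came out 7.3 kcal/mol too high.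

What do the partners pay to reach that point? The electronic distortion energy of partner B at B3LYP-D3(BJ)/def2-SVP in the gas phase, 3.1 kcal/mol, is smaller than that of partner A, 6.1 kcal/mol. Against that cost stands an electronic interaction energy of -12.5 kcal/mol between the two distorted partners at the transition state at B3LYP-D3(BJ)/def2-SVP in the gas phase.

Now the geometry, bond by bond. The optimised structure has C2-C6 at 2.30 Å at the transition state. The forecast of 2.25 Å for C2-C6 came out 0.05 Å too short, which counts as a hit. The second new bond stands at N4-C1 at 2.81 Å. The forecast of 2.55 Å for N4-C1 came out 0.26 Å too short. For scale, you can set beside these C2-C6 at 1.41 Å at the product end of the path and N4-C1 at 1.38 Å.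

To follow the electrons you need a second convention: the bond orders are of Wiberg's kind, in the IAO basis and the charges are IAO charges, at B3LYP-D3(BJ)/def2-SVP. Which frontier pairing lies closer? The gap from the HOMO of partner B to the LUMO of partner A at B3LYP-D3(BJ)/def2-SVP, 4.1 eV, is smaller than the gap from the HOMO of partner A to the LUMO of partner B at B3LYP-D3(BJ)/def2-SVP, 4.8 eV. How much charge has crossed? Partner A has given up 0.03 e of charge at the transition state, and partner B has taken up 0.03 e of charge at the transition state.

Finally, how far have the bonds come? The saddle point carries a C2-C6 bond order of 0.22 at the transition state and an N4-C1 bond order of 0.09. Around them you find an N3-N4 bond order of 1.43, a C2-N3 bond order of 2.02 and a C6-C1 bond order of 2.61. In terms of progress, C2-C6 stands at 16% of its change in bond order, and N4-C1 stands at 7% of its change in bond order. Along the path C2-C6 changes before N4-C1. On average the two forming bonds stand at 12% of their change in bond order at the transition state. Where on the path does that place the saddle point? The blind forecast that the transition state would be early holds: the saddle point is early.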